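A: Start with what sits on the reacting atoms of `CNC(=O)[C@H]1C[C@@:3]2(C)[N:9]=[CH:8][C@@H:4]1[N:1]=[N:2]2`. C3 carries a methyl group, N9, N2 and a ring methylene. C4 carries one hydrogen, C8, N1 and the ring carbon that bears the methylamide group.

B: And what links those two carbons?

A: Three routes. N1 and N2 form a two-atom bridge with a double bond between them. N9 and C8 form a second bridge, also with a double bond between them. The ring methylene and the amide-bearing carbon form the third.

B: Which bonds have to change?

A: Two bonds break, C3-N2 and N1-C4. N2-N1 rises to a triple bond. C3-N9 rises to a double bond, C4-C8 rises to a double bond, and C8-N9 drops to a single bond. What remains is the ring `CNC(=O)[C@@H]1C=CN=C(C)C1`, beside `N#N`.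

B: What would one expect from the drawing alone?

A: The forecaster reasoned that the release of dinitrogen and the conjugated product would make the step strongly exothermic, and it concluded that the transition state would be early.

B: Would the two bonds to the bridge go at once?

A: The forecaster reasoned that C3-N2 would lengthen first because the fully substituted C3 next to N9 could stabilise developing radical or cationic character. N1-C4 was expected to lag, since C4 bore only a hydrogen and C8 was still tied up in its double bond to N9. It pictured one concerted event through a single transition state that would run in two recognisable stages.

B: And the height of the climb?

A: The forecaster assumed that the rigid bicycle would demand activation despite the exothermic step, and it thought that the nitrogen-bearing C3 and the conjugation of the product should lower that demand.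

B: Then let us walk the path. On what footing?

A: For the energies, barriers are counted from the minimum at the reactant end of the path; unless something else is named they are given in electronic energy, in the gas phase, at B3LYP-D3(BJ)/def2-SVP. For the bonds, bond orders are Wiberg bond orders in the IAO basis.

B: What do the two breaking bonds look like on the way up?

A: Look at both carbon-nitrogen distances close to the top: at 25% of the stretch of the path in which the bonds change the electronic energy at B3LYP-D3(BJ)/def2-SVP in the gas phase is 6.8 kcal/mol above the minimum at the reactant end of the path, with C3-N2 at 1.79 Å (bond order 0.60), N1-C4 at 1.82 Å (0.60).

B: Where is the saddle point itself, and how high?

A: The transition state comes at 26% of the stretch of the path in which the bonds change. The calculation places it at a barrier of 6.9 kcal/mol in electronic energy above the minimum at the reactant end of the path at B3LYP-D3(BJ)/def2-SVP in the gas phase. Beside that stands a barrier of 10.4 kcal/mol in electronic energy above the minimum at the reactant end of the path at ωB97M-V/def2-TZVP//B3LYP-D3(BJ)/def2-SVP in the gas phase.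

B: So what of the figure for the climb?

A: Taking the height first, the blind forecast of 32.0 kcal/mol for the barrier in electronic energy above the minimum at the reactant end of the path at B3LYP-D3(BJ)/def2-SVP in the gas phase lies 25.1 kcal/mol over the calculated value. The blind forecast that the transition state would be early holds: judged by how far the bond changes have come, the transition state is early.

B: And on the product side of the saddle point?

A: The same two distances are the thing to watch. Next comes a view on that side, where at 51% of the stretch of the path in which the bonds change the electronic energy at B3LYP-D3(BJ)/def2-SVP in the gas phase is 1.8 kcal/mol below the minimum at the reactant end of the path, with C3-N2 at 2.05 Å (bond order 0.25), N1-C4 at 2.09 Å (0.26).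

B: Which of the two bonds goes first?

A: Each has its own midpoint on the path: C3-N2 is half changed at 34% of the stretch of the path in which the bonds change, and N1-C4 is half changed at 34% of that stretch. Turning to the sequence, the blind forecast that C3-N2 would change before N1-C4 along the path does not hold: along the path N1-C4 and C3-N2 change together.

B: And the shape of the path as a whole?

A: The forecast that the path would run in two stages does not hold: along the path the bonds change in one stage.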